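`C1CC1[N+:9](=[CH2:8])[O-:7].C[C:6](C)=[CH:5]CC#N`

Let us start with what the drawing hands us, group by group. C8 is a methylene end, carrying two hydrogens and nothing else. N9 bears the formal positive charge and a cyclopropyl ring, attached through one of the ring's carbons. O7, bonded to N9, bears the formal negative charge. On the other partner, C6 carries two methyl groups and C5 carries one hydrogen and a cyanomethyl group; the cyano group itself stands one carbon away from C5. Each partner offers two reacting ends: C8 and O7 on one side, C5 and C6 on the other. N9 lies between C8 and O7 and gains no new bond as drawn.

Here is the step on the board: `C1CC1[N+:9](=[CH2:8])[O-:7].C[C:6](C)=[CH:5]CC#N>>C[C:6]1(C)[O:7][N:9](C2CC2)[CH2:8][C@H:5]1CC#N`.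

As drawn, from left to right, this step is a 1,3-dipolar cycloaddition of a nitrone to an alkene.

Comparing the two sides, C8-C5 forms and O7-C6 forms, and O7, N9, C8, C5 and C6 close a ring. C8-N9 drops to a single bond, and C5-C6 drops to a single bond. In the product, C6 holds O7 and both methyl groups, and C5 holds C8 and the cyanomethyl group. The cyclopropyl ring stays on N9, untouched in the drawing.

With the bonds named, we can walk the path from the reactant end. What follows is electronic energy at B3LYP-D3(BJ)/def2-SVP in the gas phase, with each barrier counted from the complex of the two partners, wherever nothing else is named. The transition state computed for this step is the exo one. Charges are IAO charges and bond orders are Wiberg bond orders in the IAO basis.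

Let us keep two pairs of atoms in view, C8 with C5 and O7 with C6. 23% into the stretch of the path in which the bonds change, the electronic energy at B3LYP-D3(BJ)/def2-SVP in the gas phase stands at 12.2 kcal/mol above the complex of the two partners; C8-C5 is 2.52 Å long (bond order 0.13), O7-C6 is 2.37 Å long (0.12).

Where does the transition state lie on this path? The transition state comes at 48% of the stretch of the path in which the bonds change.

How high does it stand? In the calculation the climb comes out as a 17.0 kcal/mol barrier at B3LYP-D3(BJ)/def2-SVP in the gas phase, in electronic energy, above the complex of the two partners, with a 19.5 kcal/mol barrier at ωB97M-V/def2-TZVP//B3LYP-D3(BJ)/def2-SVP in the gas phase, in electronic energy, above the complex of the two partners beside it.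

How far have the two forming bonds come there? Early or late is judged here by the bond orders: on average the two forming bonds have come 38% of their way at the transition state (early under 40%, late over 60%), which makes it early; the place on the way, in per cent of the stretch, is a second measure. The path runs in one stage.

Beyond the transition state we look again at C8 with C5 and at O7 with C6. 74% into the stretch of the path in which the bonds change, the electronic energy at B3LYP-D3(BJ)/def2-SVP in the gas phase stands at 6.4 kcal/mol above the complex of the two partners; C8-C5 is 1.84 Å long (bond order 0.78), O7-C6 is 1.88 Å long (0.62).

The path goes on beyond the point at 74% of that stretch: the energy there is still 26.7 kcal/mol above the minimum at the product end of the path. The calculation finds a -20.3 kcal/mol reaction energy at B3LYP-D3(BJ)/def2-SVP in the gas phase, in electronic energy, between the minima at the two ends of the path.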